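In `C/[C:1]([CH3:7])=[CH:5]/[CH:6]=[N:4]/c1cccc([N+](=O)[O-])c1>>C[C:1](=[CH2:7])/[CH:5]=[CH:6]\[NH:4]c1cccc([N+](=O)[O-])c1`, two methyl groups, one of them C7 with its hydrogen H7, sit on C1, which is double-bonded to C5. C7 stands on the same side of the C1-C5 double bond as C6. C5 bears one hydrogen and is joined by a single bond to C6, which also bears one hydrogen and is double-bonded to N4. The imine nitrogen N4 holds no hydrogen and carries a phenyl ring, with a nitro group meta to the ring carbon attached to N4. The nitro group has a formal positive charge on its nitrogen and a formal negative charge on one oxygen, and the molecule as a whole is neutral. H7 travels from C7 to N4, two atoms linked through C1, C5 and C6: the H7-C7 bond breaks and the H7-N4 bond forms in the same step. In that step C7-C1 rises to a double bond, C1-C5 drops to a single bond, C5-C6 rises to a double bond, and C6-N4 drops to a single bond. The product is a secondary amine: N4 now bears the former H7 beside the aryl ring and C6, C7 is a methylene end, and C1 and N4 stand on the same side of C5-C6.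

For this reaction's class there is a card (a summary in numbers, counted over reactions of one class), made from 38 reactions that we computed ourselves; as drawn, each is a [1,5] sigmatropic shift of hydrogen from a methyl group, cis to the imine carbon and facing the lone pair of nitrogen, to the nitrogen of a 1-azadiene, giving a dienamine; these reactions all start from an aldimine of 3-methylbut-2-enal with a carbon group on nitrogen or an N-methyl aldimine of a 2-substituted 3-methylbut-2-enal. The level is ωB97M-V/def2-TZVP//B3LYP-D3(BJ)/def2-SVP in the gas phase, the energies are electronic, and a barrier counts from the minimum at the reactant end of the path. The barriers on the card centre on a median of 28.9 kcal/mol and, for eight of ten, stay between 28.1 kcal/mol and 29.5 kcal/mol. With each member left out in turn, the median of the others misses its barrier by 0.5 kcal/mol on the mean and comes within two kcal/mol for 100% of them. Left out in its turn, this reaction is given 28.9 kcal/mol. This reaction's own calculation finds a barrier of 29.3 kcal/mol. Against the card's middle eight tenths this barrier lies inside the span. The estimate came out 0.4 kcal/mol too low, a miss about as large as the card's mean error of 0.5 kcal/mol. At the saddle point, in eight of ten of the card's reactions H7-N4 measures between 1.31 Å and 1.33 Å; the card's estimate is 1.32 Å, the calculated length 1.32 Å; in eight of ten of the card's reactions H7-C7 measures between 1.39 Å and 1.41 Å; the card's estimate is 1.40 Å, the calculated length 1.40 Å.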